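`COC(=O)[C@:1]12[C@H](C)[C@@H](Br)[C@H:3]([CH:4]=[CH:5]1)[O:2][C:7]2=O`

Which bonds have to be broken and made here, with C1-C7 and C3-O2 the ones to watch? You can read them off the reaction as drawn: `COC(=O)[C@:1]12[C@H](C)[C@@H](Br)[C@H:3]([CH:4]=[CH:5]1)[O:2][C:7]2=O>>COC(=O)[C:1]1=[CH:5][CH:4]=[CH:3][C@H](Br)[C@H]1C.O=[C:7]=[O:2]`. As drawn, from left to right, this step is a retro-Diels-Alder loss of carbon dioxide from the bicyclic adduct of a 2-pyrone and an alkene.

What is the molecule on the left? It is built on a six-membered carbon ring: C1, then a carbon with a methyl group, then a carbon with a bromine atom, then C3, C4 and C5, with a double bond between C4 and C5. A bridge of two atoms spans that ring: O2 sits on C3, C7 sits on C1, and O2 and C7 are bonded to each other. C7 also carries a carbonyl oxygen. C1 carries a methyl ester group as well, and C3 carries one hydrogen.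

And on the right? You have two molecules: `COC(=O)C1=CC=C[C@H](Br)[C@H]1C`, a six-membered carbon ring with two double bonds, and `O=[C:7]=[O:2]`, which holds C7, O2 and the carbonyl oxygen.

Which bonds are gone? Two break: C1-C7, which parts the bridge from C1, and C3-O2, which parts it from C3. Does the drawing join any pair of atoms that were apart? No. What you see instead are changes between atoms that were already bonded. C1-C5 rises to a double bond, and so does C4-C3, while C5-C4 drops to a single bond. In the small molecule, O2-C7 rises to a double bond. On the product side, the ester group stands on C1, one end of the new double bond C1-C5.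

The comparison is of electronic energies in the gas phase; reaction energies are differences between the separate, relaxed molecules of the two sides; one set of geometries, optimised at B3LYP-D3(BJ)/def2-SVP, serves both levels. From B3LYP-D3(BJ)/def2-SVP to ωB97M-V/def2-TZVP this step's reaction energy goes from -12.1 kcal/mol to -8.7 kcal/mol: a shift of +3.4 kcal/mol. Among the 384 steps counted for this class, the shift has its median at +1.5 kcal/mol; +0.7 kcal/mol to +2.7 kcal/mol holds eight of ten; among those counted, this step lies over that span. For a further step of this class, the estimate of the reaction energy at ωB97M-V/def2-TZVP is the value at B3LYP-D3(BJ)/def2-SVP plus 1.5 kcal/mol, give or take 1.2 kcal/mol (how far the span above reaches from its median); the margin is on the shift between the two levels alone, not on how accurate either level is. For this step the rule yields -12.1 kcal/mol plus 1.5 kcal/mol, that is -10.6 kcal/mol; the calculation at ωB97M-V/def2-TZVP has -8.7 kcal/mol, a gap of 1.9 kcal/mol, outside the margin.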